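`CC(C)[N:6]=[N+:3]=[N-:5].c1cc([C:9]#[CH:8])co1`

The position that varies in this series is the group on C9, the substituted carbon of a terminal alkyne, and four groups are tried there: 3-furyl, oxazol-2-yl, 2-furyl and 1,3-dioxolan-2-yl. The four alkynes are, in that order, `C#Cc1ccoc1`, `C#Cc1ncco1`, `C#Cc1ccco1` and `C#CC1OCCO1`. Each meets the same azide, `CC(C)N=[N+]=[N-]`. For the 3-furyl member the reaction is drawn as `CC(C)[N:6]=[N+:3]=[N-:5].c1cc([C:9]#[CH:8])co1>>CC(C)[n:6]1[n:3][n:5][cH:8][c:9]1-c1ccoc1`, and the other three differ from it only in the group on C9.

All four members share the same drawn change: two bonds form, N6-C9 and N5-C8, and no bond breaks. The product holds a five-membered ring of N6, N3, N5, C8 and C9, and the isopropyl group on N6 and the varied group on C9 stand on neighbouring ring atoms. The triple bond C9-C8 of the alkyne is a ring bond in the product. In the 3-furyl, 2-furyl and 1,3-dioxolan-2-yl members, the reacting atoms form a ring of five atoms at the transition state.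

The variation sits directly on a reacting atom. Every group is itself a five-membered ring, joined to C9 through a ring carbon, and the neighbours of that joining carbon are what differ. In the oxazol-2-yl member it is bonded to a ring oxygen and a ring nitrogen, and in the 1,3-dioxolan-2-yl member to two ring oxygens. In the 2-furyl member it is bonded to one ring oxygen, and in the 3-furyl member to two ring carbons, with one ring atom between it and the oxygen. The drawn structures thus give two pairs: the oxazol-2-yl and 1,3-dioxolan-2-yl members have two heteroatoms on the joining carbon, and the two furyl members have the same ring, joined at different positions. The 1,3-dioxolan-2-yl ring is the saturated one, its joining carbon carrying a hydrogen, while the other three rings are drawn with two ring double bonds.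

How high is the barrier in each member? For the energies, what follows is electronic energy at ωB97M-V/def2-TZVP on geometries from B3LYP-D3(BJ)/def2-SVP in the gas phase, with each barrier counted from the complex of the two partners, wherever nothing else is named. Set side by side, the barrier in electronic energy above the complex of the two partners at ωB97M-V/def2-TZVP//B3LYP-D3(BJ)/def2-SVP in the gas phase for the oxazol-2-yl member, 20.9 kcal/mol, is lower than that for the 3-furyl member, 23.4 kcal/mol. For the remaining pair, the barrier in electronic energy above the complex of the two partners at ωB97M-V/def2-TZVP//B3LYP-D3(BJ)/def2-SVP in the gas phase for the 2-furyl member, 22.0 kcal/mol, and that for the 1,3-dioxolan-2-yl member, 21.3 kcal/mol, are about the same. All four barriers lie within a range of 2.5 kcal/mol between the lowest and the highest value of the barrier in electronic energy above the complex of the two partners at ωB97M-V/def2-TZVP//B3LYP-D3(BJ)/def2-SVP in the gas phase in the series.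

The next question concerns the transition state itself. Here, by bond order is meant the Wiberg bond order in the IAO basis, by charge the IAO charge, at B3LYP-D3(BJ)/def2-SVP. How far have N6-C9 and N5-C8 come at that point? The transition state is early in all four members. Bond by bond, N6-C9 has made 20% of its change in bond order at the transition state of the 3-furyl member, and N5-C8 has made 24% of its change in bond order. Turning to the oxazol-2-yl member, N6-C9 has made 21% of its change in bond order at the transition state of the oxazol-2-yl member, and N5-C8 has made 22% of its change in bond order. At the transition state of the 3-furyl member, N5-C8 and N6-C9 are about equally far along, and at the transition state of the oxazol-2-yl member, N5-C8 and N6-C9 are about equally far along.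

What charge do the two alkyne carbons carry at the transition state? The 3-furyl member has a charge of -0.02 e on C9 at the transition state of the 3-furyl member beside a charge of -0.22 e on C8. The oxazol-2-yl member has a charge of -0.05 e on C9 at the transition state of the oxazol-2-yl member beside a charge of -0.19 e on C8. In the 2-furyl member the calculation finds a charge of -0.04 e on C9 at the transition state of the 2-furyl member beside a charge of -0.20 e on C8. The 1,3-dioxolan-2-yl member shows a charge of -0.05 e on C9 at the transition state of the 1,3-dioxolan-2-yl member beside a charge of -0.22 e on C8.

Now the reaction energies. In rising order of the reaction energy in electronic energy between the minima at the two ends of the path at ωB97M-V/def2-TZVP//B3LYP-D3(BJ)/def2-SVP in the gas phase: the oxazol-2-yl member, -74.1 kcal/mol; the 1,3-dioxolan-2-yl member, -72.5 kcal/mol; the 2-furyl member, -71.3 kcal/mol; the 3-furyl member, -69.6 kcal/mol. Does the reaction energy go along with the barrier here? Among the four members, in every pair that differs in both, the lower barrier in electronic energy above the complex of the two partners at ωB97M-V/def2-TZVP//B3LYP-D3(BJ)/def2-SVP in the gas phase goes with the lower reaction energy between the minima at the two ends of the path.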